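Start with what the drawing shows. In `COCC[S:5]C` the sulfur S5 carries a methyl group and a methoxyethyl chain, with an ether oxygen two carbons away from it. In `C=C[CH2:7][Br:9]` the carbon C7 carries the bromine Br9 and stands next to a vinyl group. Which bonds have to change? The reaction as drawn is `COCC[S:5]C.C=C[CH2:7][Br:9]>>C=C[CH2:7][S@+:5](C)CCOC.[Br-:9]`. S5-C7 forms and C7-Br9 breaks, and two neutral molecules end as a cation and a bromide anion.

As drawn, from left to right, this step is a bimolecular alkylation of a sulfide by an alkyl halide to a sulfonium salt.

What would someone with only these structures have said? The forecaster reasoned that the vinyl group would spread the partial positive charge on C7. It expected bromide to leave easily in the polar medium. It thought the ether oxygen would pull only a little electron density from the sulfur. The forecaster judged that the approach would not be demanding. For the energy of the whole step, the forecaster argued that creating ions from neutral molecules would cost much of what the new sulfur-carbon bond returns. It expected the step to run downhill all the same.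

A sceptic asks first what a barrier is to be counted in, and from where. Those terms have to be fixed: what follows is electronic energy at ωB97M-V/def2-TZVP on geometries from B3LYP-D3(BJ)/ma-def2-SVP (with p functions on hydrogen) in a conductor-like polarizable continuum model of acetonitrile wherever nothing else is named, with each barrier counted from the separated molecules; the geometries were optimised in that medium too. How high is the saddle point, then? The calculation finds a 14.3 kcal/mol barrier in electronic energy above the separated molecules at ωB97M-V/def2-TZVP//B3LYP-D3(BJ)/ma-def2-SVP (with p functions on hydrogen) in a conductor-like polarizable continuum model of acetonitrile. Concerning that climb, the blind forecast of 19.0 kcal/mol for the barrier in electronic energy above the separated molecules at ωB97M-V/def2-TZVP//B3LYP-D3(BJ)/ma-def2-SVP (with p functions on hydrogen) in a conductor-like polarizable continuum model of acetonitrile was 4.7 kcal/mol too high.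

But is bare electronic energy the right quantity to quote? Start with the vibrations. Including the zero-point term gives a 14.5 kcal/mol barrier in electronic energy with zero-point energy above the separated molecules at ωB97M-V/def2-TZVP//B3LYP-D3(BJ)/ma-def2-SVP (with p functions on hydrogen) in a conductor-like polarizable continuum model of acetonitrile. Enthalpy comes to a 14.8 kcal/mol barrier in enthalpy above the separated molecules at ωB97M-V/def2-TZVP//B3LYP-D3(BJ)/ma-def2-SVP (with p functions on hydrogen) in a conductor-like polarizable continuum model of acetonitrile. The free energy of activation is the free-energy difference between the transition state and the starting point, the quantity that enters the rate of the step. Here the calculation arrives at a 25.3 kcal/mol barrier in free energy (harmonic, 1 atm) above the separated molecules at ωB97M-V/def2-TZVP//B3LYP-D3(BJ)/ma-def2-SVP (with p functions on hydrogen) in a conductor-like polarizable continuum model of acetonitrile. What does that step cost on the geometry method alone? Going from electronic energy to free energy (harmonic, 1 atm) at B3LYP-D3(BJ)/ma-def2-SVP (with p functions on hydrogen) in a conductor-like polarizable continuum model of acetonitrile raises the barrier, counted from the separated molecules, by 11.0 kcal/mol.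

Two choices remain inside the free energy: the handling of low modes and the standard state. The low-mode treatment yields a 26.8 kcal/mol barrier in free energy (low modes after Grimme, 1 atm) above the separated molecules at ωB97M-V/def2-TZVP//B3LYP-D3(BJ)/ma-def2-SVP (with p functions on hydrogen) in a conductor-like polarizable continuum model of acetonitrile. The harmonic treatment at the other standard state yields a 23.4 kcal/mol barrier in free energy (harmonic, 1 M) above the separated molecules at ωB97M-V/def2-TZVP//B3LYP-D3(BJ)/ma-def2-SVP (with p functions on hydrogen) in a conductor-like polarizable continuum model of acetonitrile. With both choices changed, the figure is a 24.9 kcal/mol barrier in free energy (low modes after Grimme, 1 M) above the separated molecules at ωB97M-V/def2-TZVP//B3LYP-D3(BJ)/ma-def2-SVP (with p functions on hydrogen) in a conductor-like polarizable continuum model of acetonitrile.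

Every one of these counts from the separated molecules. The two partners can also form a complex, and that complex is a zero of its own. Counted from it, the calculation has a 16.9 kcal/mol barrier in electronic energy above the complex of the two partners at ωB97M-V/def2-TZVP//B3LYP-D3(BJ)/ma-def2-SVP (with p functions on hydrogen) in a conductor-like polarizable continuum model of acetonitrile. How far apart do the two zeros lie? Counted from the complex of the two partners the barrier in electronic energy at B3LYP-D3(BJ)/ma-def2-SVP (with p functions on hydrogen) in a conductor-like polarizable continuum model of acetonitrile is 3.4 kcal/mol higher than counted from the separated molecules. The depth of the complex is no sharp number here: in a double-zeta basis close partners borrow each other's basis functions, and that lowers both the complex and the transition state by a few kcal/mol against the separated molecules. The free energy from the complex comes to an 18.6 kcal/mol barrier in free energy (harmonic, 1 atm) above the complex of the two partners at ωB97M-V/def2-TZVP//B3LYP-D3(BJ)/ma-def2-SVP (with p functions on hydrogen) in a conductor-like polarizable continuum model of acetonitrile. The low-mode treatment from that complex yields a 17.4 kcal/mol barrier in free energy (low modes after Grimme, 1 atm) above the complex of the two partners at ωB97M-V/def2-TZVP//B3LYP-D3(BJ)/ma-def2-SVP (with p functions on hydrogen) in a conductor-like polarizable continuum model of acetonitrile.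

Where does the step lead? The two sides have a reaction energy of -8.1 kcal/mol in electronic energy between the separate, relaxed molecules of the two sides at ωB97M-V/def2-TZVP//B3LYP-D3(BJ)/ma-def2-SVP (with p functions on hydrogen) in a conductor-like polarizable continuum model of acetonitrile. The blind forecast of -7.0 kcal/mol for the reaction energy in electronic energy between the separate, relaxed molecules of the two sides at ωB97M-V/def2-TZVP//B3LYP-D3(BJ)/ma-def2-SVP (with p functions on hydrogen) in a conductor-like polarizable continuum model of acetonitrile was 1.1 kcal/mol too high, which counts as a hit. The path has a reaction energy of -11.9 kcal/mol in electronic energy between the minima at the two ends of the path at ωB97M-V/def2-TZVP//B3LYP-D3(BJ)/ma-def2-SVP (with p functions on hydrogen) in a conductor-like polarizable continuum model of acetonitrile. The geometry method has a reaction energy of -11.9 kcal/mol in electronic energy between the minima at the two ends of the path at B3LYP-D3(BJ)/ma-def2-SVP (with p functions on hydrogen) in a conductor-like polarizable continuum model of acetonitrile.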